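The forecaster had the structures in front of it, the bonds that change, the level, the medium and the question. It had no number from the calculation. As a chemist I start where it started, with the drawing: `C/[N+:5]([CH2-:8])=[CH:6]/[C:7](C)=O.C[C:3](C(F)(F)F)=[CH2:1]>>C[N:5]1[CH2:8][C@:3](C)(C(F)(F)F)[CH2:1][C@@H:6]1[C:7](C)=O`. The step drawn here, read from left to right, is a 1,3-dipolar cycloaddition of an azomethine ylide to an alkene. Partner A is `[CH2-:8]/[N+:5](C)=[CH:6]\[C:7](C)=O`, which bears N5, C6, C7 and C8, and partner B is `[CH2:1]=[C:3](C)C(F)(F)F`, which bears C1 and C3.

Reading the drawing is straightforward. In partner A the nitrogen N5 carries a methyl group and has a formal positive charge. Its neighbour C8 is a bare methylene end with the formal negative charge. Its other neighbour C6 has one hydrogen and an acetyl group, attached through C7. In partner B the end carbon C1 is a plain methylene, doubly bonded to C3, and C3 carries a methyl group and a trifluoromethyl group. Two bonds form: C6-C1 and C8-C3. C1-C3 drops to a single bond, and so does N5-C6. The product is a five-membered ring with the nitrogen in it, an acetyl group on one ring carbon, and a methyl and a trifluoromethyl group together on another.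

The forecaster reasoned that the acetyl group on C6 would stabilise the dipole and leave it less eager to react. It argued that the methylene end would have to bond to the substituted carbon, and that this would count against the reaction. It expected the trifluoromethyl group to activate the alkene, and it thought that the ring closure would help by releasing energy. The forecaster concluded that the barrier above the complex would be moderate rather than low.

For the lengths, the forecaster thought that C1 would be open to attack. It expected C6-C1 to be the shorter forming bond at the transition state. It reasoned that C8 would have a harder approach to a carbon carrying two groups, and that C8-C3 should stay clearly the longer one. The forecaster concluded that both forming bonds would still be long, and that the transition state would sit early on the path.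

Now for what the calculation has to say. In the calculation, the path runs in one stage.

On the end carbon of partner B, the optimised structure has C6-C1 at 2.42 Å at the transition state. The forecast of 2.20 Å for C6-C1 proved 0.22 Å too short.

On the substituted carbon of partner B, the saddle point shows C8-C3 at 2.32 Å. The forecast of 2.60 Å for C8-C3 proved 0.28 Å too long.

Side by side, C8-C3 at the transition state, 2.32 Å, is shorter than C6-C1, 2.42 Å. The closed ring has C6-C1 at 1.56 Å at the product end of the path and C8-C3 at 1.57 Å.

Distances alone leave open how much bonding is there. By bond order is meant the Wiberg bond order in the IAO basis, by charge the IAO charge, at B3LYP-D3(BJ)/def2-SVP. The saddle point has a bond order of 0.28 for C6-C1 at the transition state and a bond order of 0.30 for C8-C3. Some bonds already present in partner A and partner B have their readings too: a bond order of 1.55 for C1-C3, a bond order of 1.13 for C6-C7 and a bond order of 1.37 for C8-N5. How far have the new bonds come? C6-C1 stands at 28% of its change in bond order, and C8-C3 stands at 32% of its change in bond order. On average the two forming bonds stand at 30% of their change in bond order, with a synchronicity of 0.94 at the transition state. The blind forecast that the transition state would be early holds: the transition state is early.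

The energies remain. The setting, unless another is named: electronic energy, ωB97M-V/def2-TZVP//B3LYP-D3(BJ)/def2-SVP, the gas phase, with a barrier measured from the complex of the two partners. The orbitals of the separate partners come next, and the calculation places the HOMO of partner A at -5.2 eV at B3LYP-D3(BJ)/def2-SVP and the LUMO of partner B at -0.6 eV at B3LYP-D3(BJ)/def2-SVP. Opposite these stand the HOMO of partner B at -7.8 eV at B3LYP-D3(BJ)/def2-SVP and the LUMO of partner A at -1.3 eV at B3LYP-D3(BJ)/def2-SVP. Comparing the two pairings, the gap from the HOMO of partner B to the LUMO of partner A at B3LYP-D3(BJ)/def2-SVP, 6.6 eV, is larger than the gap from the HOMO of partner A to the LUMO of partner B at B3LYP-D3(BJ)/def2-SVP, 4.6 eV. Between the partners, partner A has given up 0.14 e of charge at the transition state, and partner B has taken up 0.14 e of charge at the transition state.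

For the step as a whole, the calculation has a -46.5 kcal/mol reaction energy in electronic energy between the minima at the two ends of the path at ωB97M-V/def2-TZVP//B3LYP-D3(BJ)/def2-SVP in the gas phase. How high is the climb from the complex to the saddle point? With the saddle point and the minima on both sides kept as optimised at B3LYP-D3(BJ)/def2-SVP, the barrier in electronic energy above the complex of the two partners in the gas phase comes to 9.3 kcal/mol at B3LYP-D3(BJ)/def2-SVP, 9.1 kcal/mol at B3LYP-D3(BJ)/6-31G(d), 9.1 kcal/mol at M06-2X/6-31G(d), 10.9 kcal/mol at ωB97X-D/def2-SVP and 11.5 kcal/mol at ωB97M-V/def2-TZVP. The blind forecast of 16.0 kcal/mol for the barrier in electronic energy above the complex of the two partners at ωB97M-V/def2-TZVP//B3LYP-D3(BJ)/def2-SVP in the gas phase proved 4.5 kcal/mol too high.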